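`N#CC[N:5]=[N+:8]=[N-:4].CS(=O)(=O)[C:3](C)=[CH2:1]`

Look at the ring of five reacting atoms that the saddle point holds: C1, C3, N5, N8 and N4. You can trace it yourself in the labelled reaction, `N#CC[N:5]=[N+:8]=[N-:4].CS(=O)(=O)[C:3](C)=[CH2:1]>>CS(=O)(=O)[C@:3]1(C)[N:5](CC#N)[N:8]=[N:4][CH2:1]1`. One partner is the azide `N#CC[N:5]=[N+:8]=[N-:4]`. In it N5 carries the cyanomethyl group, N8 is the middle nitrogen with the formal positive charge, and N4 is the end nitrogen with the formal negative charge. The other partner is the alkene `CS(=O)(=O)[C:3](C)=[CH2:1]`. Here C3 bears a methyl group and the methylsulfonyl group, while C1 is the methylene end.

Which bonds must change? Two bonds form: N5-C3 is a new bond, and N4-C1 is a new bond as well. Inside the alkene, C3-C1 drops to a single bond. Inside the azide, N5-N8 drops to a single bond too. What comes out is `C[C@]1(S(C)(=O)=O)CN=NN1CC#N`, a five-membered heterocycle in which the carbon with the methyl and methylsulfonyl groups sits next to the nitrogen with the cyanomethyl group.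

Where do the geometries come from? The saddle point and the minima on both sides were optimised at B3LYP-D3(BJ)/def2-SVP in the gas phase, and every other level you are about to meet is a single point on those geometries. Before any energy, fix the convention: what follows is electronic energy at B3LYP-D3(BJ)/def2-SVP in the gas phase wherever nothing else is named, with each barrier counted from the separated molecules.

Now the questions for you. How high is the barrier at the geometry's own level? What do the other three levels make of the same step? And by how much does each of them differ from the starting value?

Take the barriers in turn. The geometry's own level yields a barrier in electronic energy above the separated molecules at B3LYP-D3(BJ)/def2-SVP in the gas phase that comes to 5.7 kcal/mol. With the dispersion term left off and the basis set kept, you find a barrier in electronic energy above the separated molecules at B3LYP/def2-SVP//B3LYP-D3(BJ)/def2-SVP in the gas phase that comes to 15.5 kcal/mol. The next level in the row has a barrier in electronic energy above the separated molecules at B3LYP/6-31G(d)//B3LYP-D3(BJ)/def2-SVP in the gas phase that comes to 16.2 kcal/mol. The remaining level returns a barrier in electronic energy above the separated molecules at ωB97X-D/def2-TZVP//B3LYP-D3(BJ)/def2-SVP in the gas phase that comes to 17.3 kcal/mol.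

And the reaction energies? At the geometry's own level the calculation gives a reaction energy in electronic energy between the separate, relaxed molecules of the two sides at B3LYP-D3(BJ)/def2-SVP in the gas phase that comes to -35.2 kcal/mol. In the same order as before, there follows a reaction energy in electronic energy between the separate, relaxed molecules of the two sides at B3LYP/def2-SVP//B3LYP-D3(BJ)/def2-SVP in the gas phase that comes to -24.3 kcal/mol. Then you have a reaction energy in electronic energy between the separate, relaxed molecules of the two sides at B3LYP/6-31G(d)//B3LYP-D3(BJ)/def2-SVP in the gas phase that comes to -23.7 kcal/mol. The row closes with a reaction energy in electronic energy between the separate, relaxed molecules of the two sides at ωB97X-D/def2-TZVP//B3LYP-D3(BJ)/def2-SVP in the gas phase that comes to -30.5 kcal/mol.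

That leaves the shifts of the barrier against the geometry's own level, again in that order. In electronic energy in the gas phase, the change from B3LYP-D3(BJ)/def2-SVP to B3LYP/def2-SVP//B3LYP-D3(BJ)/def2-SVP raises the barrier, counted from the separated molecules, by 9.8 kcal/mol. In electronic energy in the gas phase, the change from B3LYP-D3(BJ)/def2-SVP to B3LYP/6-31G(d)//B3LYP-D3(BJ)/def2-SVP raises the barrier, counted from the separated molecules, by 10.5 kcal/mol. In electronic energy in the gas phase, the change from B3LYP-D3(BJ)/def2-SVP to ωB97X-D/def2-TZVP//B3LYP-D3(BJ)/def2-SVP raises the barrier, counted from the separated molecules, by 11.6 kcal/mol.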